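`COC[N:2]=[N+:7]=[N-:1].c1coc([C:5]#[CH:8])c1`

A methoxymethyl group sits on N2 of the azide, with N7 and N1 beyond it, and a furan ring sits on C5 of the alkyne, whose other end, C8, bears hydrogen. The step is drawn as `COC[N:2]=[N+:7]=[N-:1].c1coc([C:5]#[CH:8])c1>>COC[n:2]1[n:7][n:1][cH:8][c:5]1-c1ccco1`. The step drawn here, read from left to right, is a 1,3-dipolar cycloaddition of an azide to an alkyne. Two bonds form, N2-C5 and N1-C8, and the new ring holds N2, N7, N1, C8 and C5, with the furan ring and the methoxymethyl group on neighbouring ring atoms.

From these structures the forecaster reasoned that the methoxymethyl group would behave as a simple alkyl group. Conjugation of the furan ring with the triple bond should ease the reaction somewhat. The forecaster judged this orientation the less favorable of the two. It reasoned that the adjacent groups would exact some cost. The forecaster concluded that the barrier should stand slightly above that of a plain alkyl azide with a plain alkyne. The forecaster expected a strongly exothermic reaction, since a triple bond and the weak cumulated azide system would give way to a triazole with two new sigma bonds. It reasoned that conjugation between the triazole and the furan would add to that gain.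

Here the level is ωB97M-V/def2-TZVP//B3LYP-D3(BJ)/def2-SVP in the gas phase, energies are told in electronic energy and a barrier is measured from the separated molecules, save where something else is named. The calculation finds a barrier of 17.6 kcal/mol at ωB97M-V/def2-TZVP//B3LYP-D3(BJ)/def2-SVP in the gas phase, in electronic energy, above the separated molecules. The blind forecast of 24.5 kcal/mol for the barrier in electronic energy above the separated molecules at ωB97M-V/def2-TZVP//B3LYP-D3(BJ)/def2-SVP in the gas phase proved 6.9 kcal/mol too high.

The saddle point can now be kept fixed while the energy method changes. The barrier in electronic energy above the separated molecules in the gas phase, always with the saddle point and the minima on both sides as optimised at B3LYP-D3(BJ)/def2-SVP, comes to 11.6 kcal/mol at B3LYP-D3(BJ)/def2-SVP, 17.0 kcal/mol at M06-2X/6-311+G(d,p), 17.4 kcal/mol at ωB97X-D/6-311+G(d,p) and 17.6 kcal/mol at ωB97M-V/def2-TZVP. The first of these entries belongs to the method of the geometry, and the others can be read against it. Going from B3LYP-D3(BJ)/def2-SVP to M06-2X/6-311+G(d,p)//B3LYP-D3(BJ)/def2-SVP, in electronic energy in the gas phase, raises the barrier, counted from the separated molecules, by 5.4 kcal/mol. Going from B3LYP-D3(BJ)/def2-SVP to ωB97X-D/6-311+G(d,p)//B3LYP-D3(BJ)/def2-SVP, in electronic energy in the gas phase, raises the barrier, counted from the separated molecules, by 5.8 kcal/mol.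

The step leads on to the triazole. The path ends with a -69.6 kcal/mol reaction energy at ωB97M-V/def2-TZVP//B3LYP-D3(BJ)/def2-SVP in the gas phase, in electronic energy, between the minima at the two ends of the path. The geometry's method gives a -68.3 kcal/mol reaction energy at B3LYP-D3(BJ)/def2-SVP in the gas phase, in electronic energy, between the minima at the two ends of the path. The step has a -76.2 kcal/mol reaction energy at ωB97M-V/def2-TZVP//B3LYP-D3(BJ)/def2-SVP in the gas phase, in electronic energy, between the separate, relaxed molecules of the two sides. The blind forecast of -62.0 kcal/mol for the reaction energy in electronic energy between the separate, relaxed molecules of the two sides at ωB97M-V/def2-TZVP//B3LYP-D3(BJ)/def2-SVP in the gas phase proved 14.2 kcal/mol too high.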